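The drawn structures come before any judgement: `CC(CNC(=O)/[CH:3]=[CH:6]/C1CCc2cc(OC)c(OC)cc2C=1)C.[cH:5]1[cH:9][cH:2][cH:7]o1>>COc1c(cc2c(C=C([C@@H:6]3[C@@H:7]4[CH:2]=[CH:9][C@@H:5](O4)[C@H:3]3C(=O)NCC(C)C)CC2)c1)OC`. In the substrate, C6 and C3 are joined by a double bond. C3 carries the amide carbonyl carbon, and C6 carries an alkene carbon of the fused ring system. In the furan, C7 and C5 are the two carbons bonded to the ring oxygen, and C2 and C9 lie between them. In the product, C6-C7 and C3-C5 are new bonds and the oxygen bridges C5 and C7. C2-C9 becomes double, while C6-C3, C7-C2 and C9-C5 each drop to a single bond.

This is a Diels-Alder reaction.

What has to be known is how high the barrier stands and how long the two new bonds are at the saddle point. What can be argued from the drawing? The forecaster saw the drawings, the changing bonds, the method and what was asked, and no number. The forecaster judged the furan a poor diene, and it thought the reaction would cost the ring its stabilisation. The forecaster reasoned that the amide should be a weak acceptor, because nitrogen donation into the carbonyl group would reduce its pull on the alkene. The forecaster expected the substituents on C3 and C6 to raise the barrier, and it expected the group on C6 to lose its conjugation with the alkene. The forecaster then argued that the extended conjugation should lower the acceptor orbital, and it thought dispersion attraction between the molecules should lower the electronic energy of the transition state. From these points the forecaster inferred a figure for the barrier.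

Which new bond should be shorter? The forecaster reasoned that electron flow from the furan into the alkene should favour bonding at the carbon beta to the carbonyl group, because negative charge would then build on C3 next to the amide. The forecaster concluded that C6-C7 should be the shorter bond at the transition state and that C3-C5 should be the longer one.

What do the energies say?

The origin of both energies and geometries is OrbMol v2, a neural network potential. The potential stands in for ωB97M-V/def2-TZVPD. Geometries and energies both carry a correction from a small network taught on like steps at the potential's target DFT level. Values are gas-phase electronic energy, measured from the separated molecules.

Does the equation pay at all? It carries a reaction energy that comes to -8.8 kcal/mol between the separated, relaxed molecules of the two sides. And what does the climb cost? The computation returns a barrier of 21.0 kcal/mol. The blind forecast of 19.0 kcal/mol for the barrier came out 2.0 kcal/mol too low. The barrier belongs to one initial conformer.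

An energy describes no structure. Which bonds have changed at the saddle point, and how far? GFN2-xTB provided the Wiberg bond orders and the charges. Among the old bonds, the alkene bond shows a bond order of 1.39 for C6-C3 at the saddle point. The former furan ring contributes a bond order of 1.30 for C7-C2, a bond order of 1.56 for C2-C9 and a bond order of 1.29 for C9-C5. The new bonds carry a bond order of 0.35 for C6-C7 and a bond order of 0.38 for C3-C5.

Bond orders leave the distances open, and a distance needs a scale. The scale comes from C6-C7 measuring 1.57 Å at the path's product end and C3-C5 measuring 1.57 Å at the product end. The next question concerns the saddle point itself. The optimised geometry shows a C6-C7 separation of 2.13 Å at the saddle point. The forecast of 2.08 Å for C6-C7 proved 0.05 Å too short. And the other new bond? C6-C7 at the saddle point, 2.13 Å, is longer than C3-C5, 2.09 Å. The blind forecast of 2.40 Å for C3-C5 at the saddle ended up 0.31 Å too long. The carbonyl group on the alkene lies away from the diene (exo), and the other approach is not told here.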